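`CC[C:9]#[N+:2][CH2-:5].C[C:6]#[C:3]c1ccccc1F>>CC[C:9]1=[N:2][CH2:5][C:6](C)=[C:3]1c1ccccc1F`

`CC[C:9]#[N+:2][CH2-:5].C[C:6]#[C:3]c1cccc(F)c1>>CC[C:9]1=[N:2][CH2:5][C:6](C)=[C:3]1c1cccc(F)c1`

Taken from left to right as drawn, the one reaction is a 1,3-dipolar cycloaddition of a nitrile ylide to an alkyne and so is the other.

Same in both reactions: the left-hand side is the nitrile ylide `[CH2-:5][N+:2]#[C:9]CC` plus an alkyne with a methyl group on C6 and a fluorinated phenyl ring on C3. The ylide's chain reads C9, N2, C5, with an ethyl group on C9, a triple bond from C9 to N2, a formal positive charge on N2 and a formal negative charge on the methylene carbon C5. The alkyne of the 2-fluorophenyl member is `CC#Cc1ccccc1F`, that of the 3-fluorophenyl member `CC#Cc1cccc(F)c1`.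

The right-hand side is one neutral molecule: `CC[C:9]1=[N:2][CH2:5][C:6](C)=[C:3]1c1ccccc1F` for the 2-fluorophenyl member, `CC[C:9]1=[N:2][CH2:5][C:6](C)=[C:3]1c1cccc(F)c1` for the 3-fluorophenyl member. Each has a five-membered ring. Its atoms in sequence are C9, N2, C5, C6, C3. Two bonds are new on the right-hand side, C9-C3 and C5-C6. No link between two atoms is gone, but C3-C6 is triple on the left and double on the right, and the carbon-nitrogen triple bond is a double bond in the ring. Both formal charges are gone.

The one change between members is where the fluorine sits on the phenyl ring. That ring stands on C3 on both sides of each reaction, and C3 is an atom whose bonds change. In the 2-fluorophenyl member the fluorine is on the ring carbon next to the one bonded to C3; in the 3-fluorophenyl member one ring carbon lies between those two.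

At neither level is a structure relaxed again: reactants and products stand as optimised at B3LYP-D3(BJ)/def2-SVP; a difference of 1.0 kcal/mol or less is too close to call; above that, the lower reaction energy is the more negative or less positive one; both reaction energies are defined alike: the difference between the separate, relaxed molecules of the two sides, with the left-hand side subtracted; the reaction energies compared are electronic ones, for the gas phase. At B3LYP-D3(BJ)/def2-SVP the 2-fluorophenyl member shows a reaction energy of -91.3 kcal/mol, the 3-fluorophenyl member one of -90.1 kcal/mol; the 2-fluorophenyl member's reaction energy is the lower of the two, by 1.2 kcal/mol. Taken at ωB97M-V/def2-TZVP, the reaction energy is -95.8 kcal/mol in the 2-fluorophenyl member's case and -94.9 kcal/mol in the 3-fluorophenyl member's, 0.9 kcal/mol from each other: no lower member is named. Run the 3-fluorophenyl member's reaction forwards and the 2-fluorophenyl member's backwards, on paper: the energy of that exchange is the 3-fluorophenyl member's reaction energy less the 2-fluorophenyl member's. Between B3LYP-D3(BJ)/def2-SVP and ωB97M-V/def2-TZVP the shifts in reaction energy are -4.5 kcal/mol for the 2-fluorophenyl member, -4.8 kcal/mol for the 3-fluorophenyl member; the difference reads +1.2 kcal/mol at B3LYP-D3(BJ)/def2-SVP and +0.9 kcal/mol at ωB97M-V/def2-TZVP and so changes by 0.3 kcal/mol. For 175 pairs from 187 reactions of the class, a reaction energy shifts by 2.7 kcal/mol in the median, a difference by 0.3 kcal/mol (sizes only); eight in ten differences change by 0.8 kcal/mol at most; for the 99 pairs that can be ranked at B3LYP-D3(BJ)/def2-SVP, the ranking at ωB97M-V/def2-TZVP is the same in 86, reversed in none and too close to call in 13; this pair is part of that count. In the case of one more pair from this class, take the difference at ωB97M-V/def2-TZVP to be its value at B3LYP-D3(BJ)/def2-SVP: within 0.8 kcal/mol of that value eight times out of ten; of the 99 ranked pairs the ranking survives in 86; the 0.3 kcal/mol of a difference compares with 2.7 kcal/mol for a reaction energy on its own: at least double; whether either level is right in itself, these counts do not say. Held against that rule, this pair's difference changes by 0.3 kcal/mol, within the rule's 0.8 kcal/mol; the ranking that can be given at B3LYP-D3(BJ)/def2-SVP, with the 2-fluorophenyl member lower, is too close to call at ωB97M-V/def2-TZVP.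

How often such an estimate holds was counted on some computed cases of the class; for further cases it may hold less often.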